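`FC(F)(F)[C:5]#[N+:7][O-:2].O=C1C=CC(=O)[CH:4]=[C:8]1Br`

The bonds that change all lie in one ring of five reacting atoms: O2, N7 and C5 from the nitrile oxide, C4 and C8 from the quinone. The nitrile oxide is `FC(F)(F)[C:5]#[N+:7][O-:2]`, with a trifluoromethyl group on C5 and the formal negative charge on O2. Its partner is the bromoquinone `O=C1C=CC(=O)[CH:4]=[C:8]1Br`, where C8 carries the bromine and C4 carries a hydrogen. The product is `O=C1C=CC(=O)[C@H:4]2[C:5](C(F)(F)F)=[N:7][O:2][C@@:8]12Br`, in which the new five-membered heterocycle is fused to the six-membered carbon ring along C4-C8.

Reading the drawings side by side, two bonds form. C5-C4 is a new bond between the nitrile oxide carbon and the ring carbon with the hydrogen. O2-C8 is a new bond between the oxygen and the carbon that holds the bromine. Inside the ring, C4-C8 drops to a single bond, and the triple bond C5-N7 is drawn as a double bond in the product. The other double bond of the quinone and both carbonyl groups are drawn unchanged.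

Three things are open for someone planning this cycloaddition. How high is the climb? Where on the path does the top lie? Do the carbon-carbon bond and the carbon-oxygen bond close in step, or does one of them run in front?

Two conventions are needed to follow the path. On energies, barriers are counted from the complex of the two partners; unless something else is named they are given in electronic energy, in the gas phase, at B3LYP-D3(BJ)/def2-SVP. On bonding, by bond order is meant the Wiberg bond order in the IAO basis, by charge the IAO charge.

Start near the reactant end and look at the two gaps that have to close, one at the hydrogen-bearing carbon and one at the bromine-bearing carbon: at 25% of the stretch of the path in which the bonds change the electronic energy at B3LYP-D3(BJ)/def2-SVP in the gas phase is 12.2 kcal/mol above the complex of the two partners, with C5-C4 at 2.16 Å (bond order 0.28), O2-C8 at 2.51 Å (0.14). The top of the path is the next thing to locate, and the transition state lies at 28% of the stretch of the path in which the bonds change. The climb itself comes out as a barrier in electronic energy above the complex of the two partners at B3LYP-D3(BJ)/def2-SVP in the gas phase that comes to 12.4 kcal/mol. On the same geometries, the second method yields a barrier in electronic energy above the complex of the two partners at ωB97M-V/def2-TZVP//B3LYP-D3(BJ)/def2-SVP in the gas phase that comes to 15.8 kcal/mol.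

Beyond the top, the thing to watch is again the pair of new contacts, now on the product side of the path. The question there is how each stands against the value it has in a finished ring. In the calculation, at 76% of the stretch of the path in which the bonds change the electronic energy at B3LYP-D3(BJ)/def2-SVP in the gas phase is 11.7 kcal/mol below the complex of the two partners, with C5-C4 at 1.57 Å (bond order 0.91), O2-C8 at 1.94 Å (0.58).

That leaves the matter of sequence between the two ring-closing bonds, and the computed path settles it: along the path O2-C8 lags behind C5-C4.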